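The forecaster could see the two drawn molecules, the product, the list of bonds that change, and the method to be used. It could see no energy, no distance and no bond order. The whole reaction is `CC[C:8]([CH:4]=[CH2:7])=[CH2:6].O=C[C:1](Cl)=[CH2:2]>>CC[C:8]1=[CH:4][CH2:7][C@:1](Cl)(C=O)[CH2:2][CH2:6]1`. To fix the names, partner A is `[CH2:7]=[CH:4][C:8](=[CH2:6])CC`, which bears C4, C6, C7 and C8, and partner B is `[CH2:2]=[C:1](Cl)C=O`, which bears C1 and C2. Read off the drawings, two new bonds form, C7-C1 and C6-C2, and a six-membered ring closes. The ethyl group stands on C8. The chlorine and the aldehyde group both stand on C1, while C2 is a plain methylene end.

From these structures the forecaster reasoned that the chlorine and the aldehyde group pull electrons away from the double bond of the smaller molecule. It reasoned that the ethyl group pushes electron density toward C6, so that the strongest contact should be the one from C6 to C2. The forecaster thought that this pairing would bring the barrier below that of the unsubstituted parent molecules. It expected the endo approach with the s-cis aldehyde to help as well.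

On the geometry the forecaster expected two uneven bonds. C6-C2 should be the further developed of the two, the forecaster argued, since it would form at the open terminal carbon. C7-C1 should trail, the forecaster thought, since C1 would be less engaged electronically with its two substituents. With one bond still long and the ring still open, the forecaster judged that the saddle point would lie before the midpoint of the reaction.

Now to the optimised structure, where the reacting atoms form a ring of six atoms in the endo, s-cis arrangement. At the substituted carbon the saddle point shows a C7-C1 distance of 2.69 Å at the transition state. The forecast of 2.55 Å for C7-C1 came out 0.14 Å too short, which counts as a hit. At the methylene end the geometry has a C6-C2 distance of 2.03 Å. For this contact, the forecast of 2.10 Å for C6-C2 came out 0.07 Å too long, which counts as a hit.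

How far have the bonds come at that point? A word on the yardstick is needed: by bond order is meant the Wiberg bond order in the IAO basis, at B3LYP-D3(BJ)/def2-SVP. On that yardstick, the bond order of C7-C1 at the transition state, 0.16, is smaller than that of C6-C2, 0.48. Put as shares of the whole change, C6-C2 stands at 47% of its change in bond order at the transition state, and C7-C1 stands at 16% of its change in bond order. Over both bonds, the two forming bonds have made 32% of their change in bond order on average. As to where the saddle point lies on the way, the blind forecast that the transition state would be early holds: the saddle point is early.

What does it cost to get there? For the energies, the level is ωB97M-V/def2-TZVP//B3LYP-D3(BJ)/def2-SVP in the gas phase and the energies are given in electronic energy, unless something else is named; a barrier is counted from the separated molecules. A look at the two molecules separately comes before the barrier itself. The 16.4 kcal/mol of electronic energy to distort partner A, the 9.4 kcal/mol of electronic energy to distort partner B and the electronic interaction energy of -20.5 kcal/mol between them add up to the barrier of 5.3 kcal/mol in electronic energy above the separated molecules at B3LYP-D3(BJ)/def2-SVP in the gas phase. The frontier orbitals were worked out as well, and the gap from the HOMO of partner A to the LUMO of partner B at B3LYP-D3(BJ)/def2-SVP, 4.0 eV, is smaller than the gap from the HOMO of partner B to the LUMO of partner A at B3LYP-D3(BJ)/def2-SVP, 6.9 eV. The product side of the reaction is described by a -49.5 kcal/mol reaction energy in electronic energy between the separate, relaxed molecules of the two sides at ωB97M-V/def2-TZVP//B3LYP-D3(BJ)/def2-SVP in the gas phase. A surrounding medium was tried too: going from the gas phase to the SMD (solvation model based on density) continuum model of toluene at B3LYP-D3(BJ)/def2-SVP, in electronic energy, moves the barrier, counted from the separated molecules, by 0.2 kcal/mol, which counts as about the same. For the polar medium, going from the gas phase to the SMD (solvation model based on density) continuum model of acetonitrile at B3LYP-D3(BJ)/def2-SVP, in electronic energy, moves the barrier, counted from the separated molecules, by 0.9 kcal/mol, which counts as about the same. That leaves the height of the climb, which the calculation puts at a 14.1 kcal/mol barrier in electronic energy above the separated molecules at ωB97M-V/def2-TZVP//B3LYP-D3(BJ)/def2-SVP in the gas phase. The blind forecast of 14.0 kcal/mol for the barrier in electronic energy above the separated molecules at ωB97M-V/def2-TZVP//B3LYP-D3(BJ)/def2-SVP in the gas phase came out 0.1 kcal/mol too low, which counts as a hit.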